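The bonds to make and break can be read from `CC(=O)[C:8]#[C:4][CH2:2][O:7][CH:6]=[CH2:1]>>CC(=O)[C:8]([CH2:1][CH:6]=[O:7])=[C:4]=[CH2:2]`: C1-C8 has to be made and O7-C2 has to be broken. As drawn, from left to right, this step is a propargyl Claisen-type [3,3]-sigmatropic rearrangement to an allene. The starting material `[CH2:1]=[CH:6][O:7][CH2:2][C:4]#[C:8]C(C)=O` is an open chain with no ring in it. Reading along it from the acetyl end, the ketone carbon is attached to C8, C8 is joined to C4 by a triple bond, and C4 carries the methylene carbon C2. C2 is bonded to the ether oxygen O7, and O7 holds the vinyl group, with C6 as the carbon on oxygen and C1 as its terminal methylene. So the two atoms that have to meet are C1, the open end of the vinyl group, and C8, the alkyne carbon that bears the acetyl group. The methyl and carbonyl of the acetyl group carry no labels and stay as drawn on both sides of the reaction. Four other bonds change their order as drawn. C6-O7 rises to a double bond, and C2-C4 rises to a double bond. C1-C6 drops to a single bond. C4-C8, the triple bond, drops to a double bond. At the transition state the reacting atoms C1, C6, O7, C2, C4 and C8 form a ring of six atoms. The product `[CH2:2]=[C:4]=[C:8]([CH2:1][CH:6]=[O:7])C(C)=O` has the new C1-C8 bond, an aldehyde at C6 with O7 as its carbonyl oxygen, and an allene running through C8, C4 and C2, with C2 as a terminal methylene. C8 now bears the acetyl group and the methylene C1. On geometries from B3LYP-D3(BJ)/def2-SVP throughout: electronic energies in the gas phase, with barriers from the reactant at its lowest located minimum. The barrier of this step: 28.1 kcal/mol at M06-2X/def2-TZVP; 26.9 kcal/mol at ωB97M-V/def2-TZVP; the move, -1.2 kcal/mol. The 112 steps of its class computed alike show -1.2 kcal/mol in the median for that change, eight of ten between -1.8 kcal/mol and -0.9 kcal/mol: this step lies inside that span. Add the class's median to a barrier at M06-2X/def2-TZVP: in eight of ten or more of these steps the sum lay within 0.6 kcal/mol of the barrier at ωB97M-V/def2-TZVP; on a next step of the class allow for as much. Tried on this step: 26.9 kcal/mol expected, 26.9 kcal/mol found at ωB97M-V/def2-TZVP: off by 0.0 kcal/mol, inside the allowance.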